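How far along its path does the saddle point of this step lie, and does the step go with its class?

Let us begin at the reactant end of the path, before any bond has started to change, and look only at what is drawn: `O=[C:2]=[CH:5]Br.FC(F)(F)[CH:7]=[O:8]>>O=[C:2]1[C@H:5](Br)[C@H:7](C(F)(F)F)[O:8]1`. As drawn, from left to right, this step is a [2+2] cycloaddition of a ketene with a carbonyl compound to a beta-lactone.

Take the two molecules on the left one at a time. The ketene is `O=[C:2]=[CH:5]Br`, bromoketene. Its carbon C2 carries the unlabelled oxygen by a double bond and is joined to C5 by a second double bond. C5 bears one hydrogen and the bromine atom. The carbonyl compound is `[O:8]=[CH:7]C(F)(F)F`, trifluoroacetaldehyde. Its carbonyl carbon C7 bears one hydrogen and the trifluoromethyl group, and a double bond joins it to the oxygen O8.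

Now read across to the right, where the product is `O=[C:2]1[O:8][C@@H:7](C(F)(F)F)[C@H:5]1Br`. It holds a four-membered ring of three carbons and one oxygen. Walk round that ring and you pass C2, C5, C7 and O8, and then you are back at C2.

Which bonds have changed to get there? Two bonds form. C5-C7 is the new bond between the two carbons, and C2-O8 is the new bond that closes the ring. C5-C2 drops to a single bond, and C7-O8 drops to a single bond. Neither of these two is broken, and each stays in the ring.

Next, see what the reacting atoms carry in the product. C2 keeps its unlabelled oxygen as a carbonyl group, and O8 is now its second oxygen neighbour. C5 still bears the bromine atom and one hydrogen, and it is bonded to C2 and C7. C7 still bears the trifluoromethyl group and one hydrogen, and it is bonded to C5 and O8. The new carbon-carbon bond therefore joins the carbon with the bromine atom to the carbon with the trifluoromethyl group. C5 and C7 each have four different neighbours, and the product is drawn with a defined configuration at both.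

Energies are electronic, at B3LYP-D3(BJ)/def2-SVP in the gas phase, counted from the complex of the two partners; how far a bond has come means the share made of its change in Wiberg bond order between the path's two ends. The step has a barrier of 17.8 kcal/mol and a reaction energy of -34.3 kcal/mol. At the saddle point C5-C7 measures 2.06 Å (bond order 0.39) and C2-O8 measures 2.12 Å (bond order 0.21). The 342 steps of its class, computed alike, have a median of 34% for how far the two forming bonds have come at the saddle point, and eight of ten lie between 29% and 41%; here it is 30% on the mean: this step lies at the lower edge of that span, within a point of its end. These steps split at their median reaction energy, -30.7 kcal/mol: the more downhill half has its saddle points at a median of 32%, the other half at 36%: 4 points apart, the more downhill half the less far along, but step by step the tie is weak (a correlation of +0.33 between reaction energy and progress; under +0.50): in this class the two halves do not part clearly; this step is of the more downhill half. Three classes computed alike, in the order of their median reaction energies, each with that median and with the median of how far the bonds have come at its saddle points: a 1,3-dipolar cycloaddition of a nitrile oxide to an alkyne, 118 steps: -76.2 kcal/mol, 18%; this step's class, 342 steps: -30.7 kcal/mol, 34%; a loss of carbon monoxide from a furan-2,3-dione to an alpha-oxoketene, 158 steps: +18.8 kcal/mol, 69%. On a next step of this step's class allow for 7 points to either side of the class's median: eight of ten or more of its steps lie within that.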